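`O[CH:1]=[O:2].C/[CH:8]=[C:9](/C)N`

Seeing the two structures, the forecaster thought of a thermal ring closure: the carbon-carbon double bond of one molecule should add across the carbonyl group of the acid. It reasoned that the amino group on C9 would push electron density onto C8. The forecaster concluded that C8 should attack the carbonyl carbon C1. It reasoned that positive charge would then gather on C9, with help from the nitrogen, and negative charge on O2. C9 and O2 were expected to close onto each other only after that. The forecaster pictured one very uneven transition state, with C8-C1 expected to have come a good way and C9-O2 expected to trail at a greater distance. It guessed a distance for each of the two.

The forecaster reasoned that closing so small a ring should cost real energy, since the two molecules would have to approach face to face with poor overlap for the trailing bond. It argued that the lost carbonyl pi bond would be only partly repaid. It guessed a figure for the barrier on those lines. The forecaster judged that the transition state would be central overall, with one bond well along and the other only beginning.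

Now the molecules themselves. Partner A is `C/[CH:8]=[C:9](/C)N`, which bears C8 and C9, and partner B is `[O:2]=[CH:1]O`, which bears C1 and O2. Two bonds form in this step, C8-C1 and C9-O2, and they close a ring of four atoms. C9-C8 drops to a single bond, and so does C1-O2. The hydroxyl group stays on C1, the amino group and one methyl group stay on C9, and the other methyl group stays on C8.

The carbon-carbon bond ends up with a C8-C1 distance of 1.54 Å at the product end of the path and passes through a C8-C1 distance of 1.69 Å at the transition state. The forecast of 2.02 Å for C8-C1 is 0.33 Å longer than the calculated value. The oxygen side of the ring has a C9-O2 distance of 1.48 Å at the product end of the path, and the step goes through a C9-O2 distance of 2.28 Å at the transition state. The forecast of 2.35 Å for C9-O2 is 0.07 Å longer than the calculated value and counts as a hit.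

Bond orders give a second view of the same saddle point. Bond orders are Wiberg bond orders in the IAO basis and charges are IAO charges, at B3LYP-D3(BJ)/def2-SVP. The bonds being made show C8-C1 with a bond order of 0.72 at the transition state and C9-O2 with a bond order of 0.16. The two drawn double bonds show C9-C8 with a bond order of 1.07 and C1-O2 with a bond order of 1.28. C8-C1 has covered 74% of the way to its product bond order, and C9-O2 has covered 19% of the way to its product bond order. On average the two forming bonds stand at 47% of their change in bond order. How does the saddle point look overall? The blind forecast that the transition state would be central holds: the transition state is central. Along the path the bonds change in one stage, and along the path C8-C1 changes before C9-O2.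

Next comes the flow of charge. Partner A has given up 0.53 e of charge at the transition state, and partner B has taken up 0.53 e of charge at the transition state.

Energies come after that, and the convention needs saying once: unless something else is named, an energy here is an electronic energy at M06-2X/def2-TZVP on geometries from B3LYP-D3(BJ)/def2-SVP in the gas phase, and a barrier is counted from the separated molecules. One pairing of orbitals puts the HOMO of partner A at -5.2 eV at B3LYP-D3(BJ)/def2-SVP against the LUMO of partner B at -0.1 eV at B3LYP-D3(BJ)/def2-SVP. The other puts the HOMO of partner B at -7.9 eV at B3LYP-D3(BJ)/def2-SVP against the LUMO of partner A at 1.2 eV at B3LYP-D3(BJ)/def2-SVP. The gap from the HOMO of partner B to the LUMO of partner A at B3LYP-D3(BJ)/def2-SVP, 9.1 eV, is larger than the gap from the HOMO of partner A to the LUMO of partner B at B3LYP-D3(BJ)/def2-SVP, 5.2 eV.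

What does it cost to bend the two molecules into their saddle-point shapes? The electronic distortion energy of partner B at B3LYP-D3(BJ)/def2-SVP in the gas phase, 37.2 kcal/mol, is larger than that of partner A, 18.7 kcal/mol. Against that stands an electronic interaction energy of -20.3 kcal/mol between the two distorted partners at the transition state at B3LYP-D3(BJ)/def2-SVP in the gas phase. The 18.7 kcal/mol of electronic energy to distort partner A, the 37.2 kcal/mol of electronic energy to distort partner B and the electronic interaction energy of -20.3 kcal/mol between them add up to the barrier of 35.6 kcal/mol in electronic energy above the separated molecules at B3LYP-D3(BJ)/def2-SVP in the gas phase.

The final figure for this step is a barrier of 37.1 kcal/mol in electronic energy above the separated molecules at M06-2X/def2-TZVP//B3LYP-D3(BJ)/def2-SVP in the gas phase. The blind forecast of 29.0 kcal/mol for the barrier in electronic energy above the separated molecules at M06-2X/def2-TZVP//B3LYP-D3(BJ)/def2-SVP in the gas phase lies 8.1 kcal/mol under the calculated value.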